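The bonds that have to be made and broken are read from the reaction as drawn: `O=C1CC[N+:2](=[CH2:7])[N-:1]1.C[Si](C)(C)[C:8]#[CH:5]>>C[Si](C)(C)[C:8]1=[CH:5][N:1]2C(=O)CC[N:2]2[CH2:7]1`. As drawn, from left to right, this step is a 1,3-dipolar cycloaddition of an azomethine imine to an alkyne. Two bonds form, C7-C8 and N1-C5, each joining an atom of one molecule to an atom of the other. No bond is gone outright on the product side: C7-N2 drops to a single bond, and C8-C5 drops from a triple to a double bond. The azomethine imine, `[CH2:7]=[N+:2]1CCC(=O)[N-:1]1`, is built on a five-membered ring that holds a carbonyl group. Its positive formal charge stands on N2, which carries the methylene end C7 through a double bond outside the ring, and its negative formal charge stands on N1, the ring nitrogen attached to the carbonyl carbon. The alkyne, `[CH:5]#[C:8][Si](C)(C)C`, is terminal: C5 carries a hydrogen and C8 carries the trimethylsilyl group. The methylene end C7 meets the silyl-bearing C8, and N1 meets the hydrogen-bearing C5. The product, `C[Si](C)(C)[C:8]1=[CH:5][N:1]2C(=O)CC[N:2]2[CH2:7]1`, is one neutral molecule with two fused five-membered rings. The new ring holds C5, C7, C8 and both nitrogen atoms, which it shares with the ring that was already there. A single level serves throughout, B3LYP-D3(BJ)/def2-SVP in the gas phase, for geometries and harmonic frequencies too; throughout this class two molecules become one; each reaction energy is the difference between the separate, relaxed molecules of the two sides: what the product side has, less what the reactant side has. For this step the calculation gives a reaction energy of -56.1 kcal/mol in electronic energy and of -51.7 kcal/mol with zero-point energy: its correction is +4.4 kcal/mol. The correction is a change in zero-point energy, the energy that every vibration keeps even at absolute zero: where two molecules join, part of their translation and rotation turns into new vibrations, which add to the product side's zero-point energy. Across all classes, over 22,029 computed steps in which two molecules become one (none larger than 28 non-hydrogen atoms), the median correction is +4.5 kcal/mol, four in five from +3.4 kcal/mol to +5.6 kcal/mol; where no class is known, add 4.5 kcal/mol to the electronic reaction energy and keep a margin of 1.1 kcal/mol. That count is mostly of cycloadditions, though, and a whole class of any kind can lie outside its margin. Set apart as this class, 137 counted steps show a median correction of +4.4 kcal/mol, with +4.0 kcal/mol to +4.7 kcal/mol for four in five; the step told here stands inside that range. With the class known, add 4.4 kcal/mol to a further step's electronic reaction energy to get the one with zero-point energy, with a margin of 0.4 kcal/mol, as far as that range reaches from the median; what the margin covers is the correction's spread, not the error of a reaction energy. The coarser rule, worked on this step, gives -51.6 kcal/mol where the calculation has -51.7 kcal/mol: 0.1 kcal/mol apart, inside the coarser rule's margin of 1.1 kcal/mol. With the class's median, -56.1 kcal/mol plus 4.4 kcal/mol, the estimate for this step, -51.7 kcal/mol, meets the computed value to the tenth; of the two the class's rule lands nearer. This step's electronic reaction energy is better taken from ωB97M-V/def2-TZVP, which on the same geometries gives -53.1 kcal/mol.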